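At the reactant end of the path, before any bond has started to change, the two molecules stand as one complex, and nothing has yet moved from one to the other. With its reacting atoms labelled, the reaction runs `COC(=O)C[NH2+:4][BH3-:3].CC(C)[CH:1]=[O:8]>>COC(=O)C[NH:4][BH2:3].CC(C)[CH2:1][OH:8]`. As drawn, from left to right, this step is a transfer of two hydrogens from an amine borane to a carbonyl group.

The amine borane is `[BH3-:3][NH2+:4]CC(=O)OC`, the borane adduct of methyl glycinate. Its nitrogen, N4, has a formal positive charge and bears four groups: H4, a second hydrogen, the boron B3, and a methylene group. That methylene group is joined to the carbonyl carbon of a methyl ester, so the ester group stands one carbon away from N4. B3 has a formal negative charge and bears three hydrogens, one of which is H3. The carbonyl partner is `CC(C)[CH:1]=[O:8]`, an aldehyde. Its aldehyde carbon, C1, bears one hydrogen and an isopropyl group, and it is doubly bonded to O8. The branching carbon of the isopropyl group stands right next to C1, and O8 carries no hydrogen.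

Two hydrogens change places in this step. H4 moves from N4 to O8, and H3 moves from B3 to C1. Two bonds therefore form and two break. H4-O8 forms at the oxygen and H3-C1 forms at the carbon, while H4-N4 breaks at the nitrogen and B3-H3 breaks at the boron. In the same step, C1-O8 drops to a single bond.

The two products can be read from these changes. The carbonyl partner becomes `CC(C)[CH2:1][OH:8]`, a primary alcohol, in which C1 bears two hydrogens, the isopropyl group and O8, and O8 bears the former H4 as a hydroxyl group. The amine borane becomes `[BH2:3][NH:4]CC(=O)OC`, in which N4 bears one hydrogen, the methylene group and B3, and B3 bears two hydrogens. Both formal charges are gone from this product. The ester group and the isopropyl group come through unchanged, and none of their own bonds stands among those that change.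

Counted from the complex of the two partners, the energies are electronic, at B3LYP-D3(BJ)/def2-SVP in the gas phase; how far a bond has come is measured by the share made of its change in Wiberg bond order from end to end of the path. The step has a barrier of 11.5 kcal/mol and a reaction energy of -18.6 kcal/mol. At the saddle point H4-O8 measures 1.34 Å (bond order 0.31), H3-C1 measures 1.39 Å (bond order 0.43), H4-N4 measures 1.16 Å (bond order 0.57) and B3-H3 measures 1.38 Å (bond order 0.52). On the mean the four forming and breaking bonds have come 39% of their way at the saddle point; the 97 steps of its class computed alike show a median of 38%, eight of ten between 35% and 41%: this step lies inside that span. Of these steps the half with a reaction energy of -15.3 kcal/mol or under has its saddle points at a median of 38%, the other half at 39%: in this class the two halves do not part clearly; this step is of the more downhill half. Beside two other classes computed alike, from the most downhill on, each with its median reaction energy and the median of how far the bonds have come at its saddle points: a 1,3-dipolar cycloaddition of a nitrile oxide to an alkene, 1,461 steps: -34.6 kcal/mol, 26%; this step's class, 97 steps: -15.3 kcal/mol, 38%; a retro-Diels-Alder loss of an alkyne from a 7-oxanorbornadiene to a furan, 90 steps: +11.2 kcal/mol, 60%. At the more reliable ωB97M-V/def2-TZVP the median reaction energy for the 1,3-dipolar cycloaddition of a nitrile oxide to an alkene would be about -45 kcal/mol in place of -34.6 kcal/mol.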